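The reactant of `C=[C:6](C)[C@@H:1](O)[C:4](N)=[O:3]>>C=[C:6](C)[O:3]/[C:4](N)=[CH:1]/O` has a central carbon bearing a hydroxyl group, and that carbon has two carbon neighbours: a primary amide carbon and an alkene carbon. The class of this step gathers steps that start from one molecule, drawn from two public data sets and recomputed at one level, in each of which, as here, a carbon-oxygen bond forms, a carbon-carbon bond breaks, a carbon-carbon single bond becomes a double bond and a carbon-oxygen double bond becomes a single bond. The class takes in which changing bonds share an atom and leaves out all else in a structure; in size the members go up to 10 non-hydrogen atoms.

What does the reactant hold at each reacting atom? C1 is the central carbon, a stereocentre bearing a hydrogen and the hydroxyl group, and it is bonded to both C6 and C4. C6 is the alkene carbon: it bears a methyl group and a methylene end joined to it by a double bond. C4 is the amide carbon, bearing an amino group and a double bond to O3, the carbonyl oxygen.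

Which bonds change? C1-C6 breaks and C6-O3 forms, and in the same step C4-O3 drops to a single bond and C1-C4 rises to a double bond.

What do the reacting atoms make at the saddle point? There, C1, C4, O3 and C6 form a ring of four atoms.

What is new in the product? O3 now links C6 to C4, as the oxygen of an ether bridge, and C1 and C4 are the two ends of a carbon-carbon double bond, with C1 bearing its hydrogen and hydroxyl group and C4 its amino group.

In this class one molecule passes through the saddle point; its barriers here are measured from the minimum at the reactant end of the path, at B3LYP-D3(BJ)/def2-SVP, on that level's own geometries and harmonic frequencies, the gas ideal at 1 atm, 298.15 K. Zero-point energy, thermal enthalpy and entropy all change on the way up; the first two changes, and minus the temperature times the third, make the electronic barrier a free energy of activation. In electronic energy the barrier is 85.3 kcal/mol, in free energy 82.9 kcal/mol: this step's correction comes to -2.4 kcal/mol. Over 244 counted steps of the class: a median correction of -1.8 kcal/mol, -3.2 kcal/mol to -0.4 kcal/mol for four in five; this step's correction lies inside that range. With only the electronic barrier of a further step in hand: take off 1.8 kcal/mol, keep 1.4 kcal/mol as margin; at least four of five counted steps lay inside. Here: 83.5 kcal/mol with the median correction, 82.9 kcal/mol by the calculation: 0.6 kcal/mol apart, inside the margin.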